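`CCC(=O)c1cccc[c:1]1[O:8]/[C:9](C)=[N:4]/C>>CCC(=O)c1cccc[c:1]1[N:4](C)[C:9](C)=[O:8]`

`CCc1cccc[c:1]1[O:8]/[C:9](C)=[N:4]/C>>CCc1cccc[c:1]1[N:4](C)[C:9](C)=[O:8]`

As drawn, from left to right, either reaction is a Chapman rearrangement.

What stays the same in both reactions is the reacting core. The propanoyl member and the ethyl member each start from a benzene ring that carries the oxygen O8 at C1. O8 links on to C9, which bears a methyl group and is double-bonded to N4, and N4 carries a methyl group of its own. So each starting molecule is an aryl imidate, with O8 and N4 both on C9.

The bond changes are shared as well. C1-N4 forms and C1-O8 breaks, which hands the ring from oxygen to nitrogen. O8-C9 rises to a double bond, and C9-N4 drops to a single bond.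

The one group that is changed is a ring substituent. The propanoyl member has a propanoyl group, its carbonyl carbon bonded straight to the ring; the ethyl member has an ethyl group, bonded to the ring through its methylene carbon. In both, the group sits on the ring carbon next to C1, an atom that swaps one bond partner for another.

The products are tertiary amides: N4 holds the ring, its methyl group and an acetyl group made up of C9, O8 and the methyl group on C9.

Electronic energy and the gas phase apply to every barrier here; two barriers that lie 1.0 kcal/mol or less apart count as too close to call; one set of geometries, from B3LYP-D3(BJ)/def2-SVP, serves both levels; the zero of both barriers is the reactant at its lowest located minimum.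

At M06-2X/def2-TZVP one finds a barrier of 36.6 kcal/mol for the propanoyl member and of 45.4 kcal/mol for the ethyl member; between the two lies a gap of 8.8 kcal/mol, the propanoyl member being the lower.

The barriers at ωB97M-V/def2-TZVP are 34.4 kcal/mol for the propanoyl member and 42.5 kcal/mol for the ethyl member, a gap of 8.1 kcal/mol with the propanoyl member as the lower.

The propanoyl member's barrier moves by -2.2 kcal/mol from M06-2X/def2-TZVP to ωB97M-V/def2-TZVP, the ethyl member's by -2.9 kcal/mol; the gap between the two, counted as the ethyl member's barrier less the propanoyl member's, changes from +8.8 kcal/mol to +8.1 kcal/mol, by 0.7 kcal/mol.

Across 178 counted pairs of 132 reactions in this class, 3.0 kcal/mol is the median size of a barrier's move and 0.3 kcal/mol that of a gap's; eight of ten gaps move by 0.5 kcal/mol or less; counted over the 97 pairs whose gap is called at M06-2X/def2-TZVP: the same order at ωB97M-V/def2-TZVP in 88, the other order in none, too close to call in 9; the count takes in this pair too.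

For a further pair of this class, the gap at ωB97M-V/def2-TZVP is usually found within 0.5 kcal/mol of the gap at M06-2X/def2-TZVP; the barriers themselves move at least twice as far: 3.0 kcal/mol in the median against 0.3 kcal/mol; what is counted is what the change of level does to a pair's gap, not the error of either level.

This pair's gap moves by 0.7 kcal/mol, beyond the allowance of 0.5 kcal/mol; the propanoyl member has the lower barrier at M06-2X/def2-TZVP and at ωB97M-V/def2-TZVP alike: the order holds.

How often such an estimate holds was counted on some computed cases of the class; for further cases it may hold less often.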